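`CC(=O)/[CH:5]=[CH:2]/[CH2:9][Se@:4](C)=[O:1]`

Look at the drawing before anything else. C5 carries the acetyl group and is doubly bonded to C2. C2 is bonded to C9, a methylene end, and C9 is bonded to Se4, which also holds a methyl group and the doubly bonded O1. Here is the step: `CC(=O)/[CH:5]=[CH:2]/[CH2:9][Se@:4](C)=[O:1]>>CC(=O)[C@@H:5]([CH:2]=[CH2:9])[O:1][Se:4]C`. What changes? C5-O1 forms and C9-Se4 breaks. C2-C9 rises to a double bond, C5-C2 drops to a single bond, and Se4-O1 drops to a single bond. So O1 ends up on the carbon that bears the acetyl group, and the selenium is left with its methyl group and O1.

The step drawn here, read from left to right, is a [2,3]-sigmatropic rearrangement of an allylic sulfoxide or selenoxide (the Mislow-Evans type).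

Where do the structures behind the energies come from? The saddle point and the minima on both sides were optimised at B3LYP-D3(BJ)/def2-SVP in the gas phase, and at the saddle point the reacting atoms form a ring of five atoms. Every other level you will meet here is a single point on those geometries. So what is open? How high is the barrier, how much does the number differ from level to level, and what does the reaction energy come to at each level?

Unless something else is named, an energy here is an electronic energy at B3LYP-D3(BJ)/def2-SVP in the gas phase and a barrier is counted from the reactant at its lowest located minimum. What happens when only the basis set changes? In electronic energy in the gas phase, the change from B3LYP-D3(BJ)/def2-SVP to B3LYP-D3(BJ)/def2-TZVP//B3LYP-D3(BJ)/def2-SVP raises the barrier, counted from the reactant at its lowest located minimum, by 3.2 kcal/mol. And when functional and basis set both differ from the starting level? In electronic energy in the gas phase, the change from B3LYP-D3(BJ)/def2-SVP to ωB97X-D/def2-TZVP//B3LYP-D3(BJ)/def2-SVP raises the barrier, counted from the reactant at its lowest located minimum, by 10.7 kcal/mol. What, then, are the barriers themselves? Level after level on the same structures (the saddle point and the minima on both sides, from B3LYP-D3(BJ)/def2-SVP), the barrier in electronic energy above the reactant at its lowest located minimum in the gas phase reads 9.4 kcal/mol at B3LYP-D3(BJ)/def2-SVP, 12.6 kcal/mol at B3LYP-D3(BJ)/def2-TZVP and 20.1 kcal/mol at ωB97X-D/def2-TZVP.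

Now take the whole way across, from the reactant to the product `C=C[C@@H](O[Se]C)C(C)=O`. In the calculation, the geometry's own level gives a reaction energy of -12.5 kcal/mol in electronic energy between the reactant and the product, each at its lowest located minimum at B3LYP-D3(BJ)/def2-SVP in the gas phase. With the same functional on the other basis set, you get a reaction energy of -5.2 kcal/mol in electronic energy between the reactant and the product, each at its lowest located minimum at B3LYP-D3(BJ)/def2-TZVP//B3LYP-D3(BJ)/def2-SVP in the gas phase. Finally, the third level puts the step at a reaction energy of -6.8 kcal/mol in electronic energy between the reactant and the product, each at its lowest located minimum at ωB97X-D/def2-TZVP//B3LYP-D3(BJ)/def2-SVP in the gas phase.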